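Bonds to make in `O=[N+]([O-])c1ccc(/[CH:3]=[S+:6]/[O-:1])cc1.FC(F)(F)[C:2]#[CH:7]>>O=[N+]([O-])c1ccc([C@@H:3]2[S:6][O:1][CH:7]=[C:2]2C(F)(F)F)cc1`: C3-C2 and O1-C7. Bonds to break outright: none, as drawn. The step drawn here, read from left to right, is a 1,3-dipolar cycloaddition of a sulfine (a thiocarbonyl oxide) to an alkyne.

Who is who, for later. The sulfine is `O=[N+]([O-])c1ccc(/[CH:3]=[S+:6]/[O-:1])cc1`, and its reacting unit is the chain C3, S6, O1, with S6 in the middle. C3 is double-bonded to S6 and carries one hydrogen and a benzene ring, and that ring has a nitro group para to C3. S6 is drawn with a formal plus charge. O1, single-bonded to S6, is drawn with a formal minus charge. The two ends of the unit are therefore C3 and O1.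

The alkyne is `FC(F)(F)[C:2]#[CH:7]`. C2 and C7 share the triple bond. C2 carries the trifluoromethyl group, and C7 carries one hydrogen, which makes C7 the terminal carbon.

Now the connections, end to end. C3 bonds to C2, the carbon with the trifluoromethyl group. O1 bonds to C7, the carbon with the hydrogen. C3-S6 drops to a single bond. C2-C7 drops to a double bond. S6-O1 is drawn as a single bond on both sides of the arrow. At the saddle point, the reacting atoms C3, S6, O1, C7 and C2 form a ring of five atoms.

New in the product is a five-membered ring holding sulfur and oxygen next to each other. S6 and O1 are neutral there, and C3, still bearing its hydrogen and the nitro-substituted benzene ring, is a stereocentre as drawn.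

Counted from the separated molecules; in this class two molecules meet at the saddle point; all at B3LYP-D3(BJ)/def2-SVP in the gas phase, the geometries and harmonic frequencies too. Zero-point energy is what a molecule's vibrations keep at absolute zero; a barrier takes in its change from starting point to saddle point. A correction of +1.0 kcal/mol leads from 5.1 kcal/mol in electronic energy to 6.1 kcal/mol with zero-point energy. Four in five of 615 counted reactions of the class show a correction from +0.7 kcal/mol to +1.3 kcal/mol, median +1.0 kcal/mol. A margin of 0.3 kcal/mol around the electronic barrier plus 1.0 kcal/mol took in at least four in five of these reactions: keep it for a further reaction. 5.1 kcal/mol plus 1.0 kcal/mol makes 6.1 kcal/mol; computed: 6.1 kcal/mol; the gap, 0.0 kcal/mol, lies inside the margin. The def2-SVP basis is too small for the bonds of oxidised sulfur. B3LYP-D3(BJ)/def2-SVP puts this step's electronic barrier too low: on the same geometries ωB97M-V/def2-TZVP gives 15.0 kcal/mol.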